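The problem concerns a single rearrangement of a substituted urea, `C[N:6]([C:7](N)=[O:1])[CH:9](C)O>>C/[N:6]=[C:7](\N)[O:1][CH:9](C)O`. How high is the barrier of this step, and what is its reaction energy? For the convention of the answer, energies are given in electronic energy at B3LYP-D3/TZVP in the gas phase, unless something else is named, and a barrier is counted from the reactant as the data set optimised it on its own. The energies are the RGD1 data set's own, at B3LYP-D3/TZVP; the set assigned the saddle point to this reaction with a trained classifier and reports no path followed from it at a DFT level; bond orders and charges are ours, at B3LYP-D3(BJ)/def2-SVP on the data set's geometries.

The solution begins with the drawn structures. In the reactant `C[CH:9](O)[N:6](C)[C:7](N)=[O:1]`, the carbon C9 carries a methyl group, a hydroxyl group and a hydrogen, and it is bonded to the nitrogen N6. N6 also bears a methyl group and is bonded to the carbonyl carbon C7, which holds an amino group and the oxygen O1. In the product `C/[N:6]=[C:7](\N)[O:1][CH:9](C)O`, C9 sits on O1. Between the two pictures C9-N6 breaks and C9-O1 forms. N6-C7 rises to a double bond, and C7-O1 drops to a single bond. The atoms C9, N6, C7 and O1 make up a ring of four atoms at the saddle point, and the product side is one molecule.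

What kind of saddle point would one picture from this, and how high? The forecaster reasoned that a four-membered cyclic arrangement would force the angles at C9 and C7 away from their preferred values. It reasoned that the oxygen-bearing C9 could support some positive charge, and that the hydroxyl group would help to carry it. The forecaster thought the amino group on C7 would push electron density onto O1, and that N6 would depart acceptably only as it took on double-bond character to C7. On balance the forecaster expected a high barrier for an unassisted shift of this sort. For the geometry, the forecaster pictured a migrating carbon partly detached from both atoms. The breaking bond was expected to be stretched beyond its normal length, and the forming bond was expected to be somewhat shorter than the breaking one but still long.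

The geometry comes next. The calculation gives lengths of 2.34 Å for C9-O1 and 2.33 Å for C9-N6 at the transition state. On the forming bond, the forecast of 1.92 Å for C9-O1 came out 0.42 Å too short. On the breaking bond, the forecast of 2.02 Å for C9-N6 came out 0.31 Å too short.

How far has each bond come? Here by bond order is meant the Wiberg bond order in the IAO basis, by charge the IAO charge, at B3LYP-D3(BJ)/def2-SVP on the data set's geometries. The calculation gives a C9-O1 bond order of 0.22 at the transition state and a C9-N6 bond order of 0.26. In shares of the whole change, C9-O1 stands at 23% of its change in bond order, and C9-N6 stands at 74% of its change in bond order. The two bonds of the urea unit that stay in place show an N6-C7 bond order of 1.42 and a C7-O1 bond order of 1.38. The question of charge on the migrating carbon is answered by a charge of 0.29 e on C9, set between a charge of -0.47 e on N6 and a charge of -0.59 e on O1.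

The energies remain. For the climb the calculation gives a barrier of 61.2 kcal/mol in electronic energy at B3LYP-D3/TZVP in the gas phase (above the reactant as the data set optimised it on its own). On this quantity, the blind forecast of 46.0 kcal/mol for the barrier in electronic energy at B3LYP-D3/TZVP in the gas phase (above the reactant as the data set optimised it on its own) came out 15.2 kcal/mol too low. Between the two sides the calculation gives a reaction energy of 13.5 kcal/mol in electronic energy at B3LYP-D3/TZVP in the gas phase (between the molecules of the two sides, each as the data set optimised it on its own). The back reaction has a reverse barrier of 47.8 kcal/mol in electronic energy at B3LYP-D3/TZVP in the gas phase (above the product as the data set optimised it on its own).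

The answer: a barrier of 61.2 kcal/mol in electronic energy at B3LYP-D3/TZVP in the gas phase (above the reactant as the data set optimised it on its own); a reaction energy of 13.5 kcal/mol in electronic energy at B3LYP-D3/TZVP in the gas phase (between the molecules of the two sides, each as the data set optimised it on its own).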